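When `C#CC` adds across `O=C=CC(=O)c1cc(F)cc(F)c1`, which alkyne carbon goes onto the acyl oxygen at the lower barrier, and how much separates the two ways of doing it?

Start by numbering the atoms. The ketene is `Fc1cc(F)cc([C:2]([CH:6]=[C:1]=[O:5])=[O:10])c1`: C1 is the ketene carbon with O5 on it, C6 is the neighbouring carbon with one hydrogen, and C2 is the acyl carbon, which carries O10 and the difluorophenyl ring. The alkyne is `C[C:8]#[CH:3]`, with the methyl group on C8 and a hydrogen on C3. Read along the chain, O10, C2, C6 and C1 make four atoms with an open end at each side, and the two alkyne carbons can bridge those ends. Each product has a six-membered ring that holds one oxygen.

Two orientations are open. On the substituted carbon at ketene carbon path, C1-C8 forms and O10-C3 forms, in the same step, giving `C[c:8]1[cH:3][o:10][c:2](-c2cc(F)cc(F)c2)[cH:6][c:1]1=[O:5]`. Here the methyl-bearing carbon is bonded to the ring carbonyl carbon. On the substituted carbon at acyl oxygen path, C1-C3 forms and O10-C8 forms, in the same step, giving `C[c:8]1[cH:3][c:1](=[O:5])[cH:6][c:2](-c2cc(F)cc(F)c2)[o:10]1`. Here the methyl-bearing carbon is bonded to the ring oxygen. The rest of the bookkeeping is shared: C2-C6 rises to a double bond, while O10-C2 and C6-C1 each drop to a single bond and C3-C8 drops from a triple to a double bond. O5 stays on C1 as the ring carbonyl, and the difluorophenyl ring stays on C2. The position of the methyl group is the whole difference between the two products.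

Which of the two new bonds has come further at each transition state, how high is each barrier, and what differs at O10? Bond orders are Wiberg bond orders in the IAO basis and charges are IAO charges, at B3LYP-D3(BJ)/def2-SVP.

Take the substituted carbon at ketene carbon path first, with the bond to C1 and the bond to O10 in view. At the transition state of the substituted carbon at ketene carbon path, C1-C8 is further along than O10-C3. On the alkyne carbons, the calculation has C3 with a charge of -0.06 e at the transition state of the substituted carbon at ketene carbon path and C8 with a charge of -0.07 e.

Now the substituted carbon at acyl oxygen path, where C3 goes to C1 and C8 goes to O10. At the transition state of the substituted carbon at acyl oxygen path, C1-C3 is further along than O10-C8. The alkyne carbons here come out as C8 with a charge of 0.16 e at the transition state of the substituted carbon at acyl oxygen path and C3 with a charge of -0.25 e.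

How high are the two barriers? Energies are given in electronic energy at ωB97M-V/def2-TZVP//B3LYP-D3(BJ)/def2-SVP in the gas phase, unless something else is named, and a barrier is counted from the separated molecules. Setting the two orientations side by side, going from the substituted carbon at acyl oxygen path to the substituted carbon at ketene carbon path raises the barrier in electronic energy above the separated molecules at ωB97M-V/def2-TZVP//B3LYP-D3(BJ)/def2-SVP in the gas phase by 4.9 kcal/mol, from 19.4 kcal/mol to 24.3 kcal/mol. As to the orientation, the substituted carbon at acyl oxygen path is favoured over the substituted carbon at ketene carbon path, of the paths computed.

What differs between the two transition states? Begin with how evenly the two new bonds are being made. In the calculation, the synchronicity at the transition state of the substituted carbon at acyl oxygen path, 0.42, is smaller than that at the transition state of the substituted carbon at ketene carbon path, 0.69. The acyl oxygen takes an alkyne carbon on both paths, so look there next. At that atom, the charge on O10 at the transition state of the substituted carbon at acyl oxygen path, -0.48 e, is more negative than that at the transition state of the substituted carbon at ketene carbon path, -0.44 e.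

Where on the path do the two saddle points stand? The transition state is early in both paths. On the overall progress of the new bonds, the two paths are about the same in the mean share of their change in bond order that the two forming bonds have made and the charge on C1, all at the transition state.

And the products, each relaxed and apart from anything else? The reaction energy in electronic energy between the separate, relaxed molecules of the two sides at ωB97M-V/def2-TZVP//B3LYP-D3(BJ)/def2-SVP in the gas phase on the substituted carbon at acyl oxygen path, -57.6 kcal/mol, is lower than that on the substituted carbon at ketene carbon path, -55.6 kcal/mol.

Last comes a second pair of barriers. The barrier in electronic energy above the separated molecules at B3LYP-D3(BJ)/def2-SVP in the gas phase on the substituted carbon at ketene carbon path, 16.1 kcal/mol, is higher than that on the substituted carbon at acyl oxygen path, 11.7 kcal/mol.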